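`c1cc(Nc2c[c:4](oc(c2)=O)[CH:6]2[CH2:2][CH2:7][CH2:5][CH2:1][CH2:3]2)ccc1OC`

A pyranone ring sits on C6 of a cyclohexane ring, bonded through its carbon C4, which stands beside the ring oxygen of the lactone. The amino group sits on the pyranone carbon across from that ring oxygen and links it to a phenyl ring, whose methoxy group lies across from the amino group. The whole molecule is `c1cc(Nc2c[c:4](oc(c2)=O)[CH:6]2[CH2:2][CH2:7][CH2:5][CH2:1][CH2:3]2)ccc1OC`. Both energies and geometries were obtained with OrbMol v2, which is a neural network potential. The moving part is the ring C6-C2-C7-C5-C1-C3, completed by the bond from C3 back to C6. C6 carries a single hydrogen and the pyranone, each other ring atom is a methylene group, and C5 lies across the ring from C6. What happens here is a cyclohexane ring leaving its chair. The chair is the one in which C4 on C6 is axial. The path starts from this chair, which need not be the lower one. The two minima are a chair and a twist-boat.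

The forecaster took unsubstituted cyclohexane as the baseline, in which leaving the chair meant crossing a crest with strong eclipsing and opened angles before settling into a twist-boat. Here the start was judged not to be the best chair, with the pyranone held axial on C6 and pressed against the axial hydrogens across the ring. A flat ring attached through C4 was thought able to turn its face and soften those contacts, which put its penalty a little under that of a saturated group of like size. Part of that penalty was expected to go as the ring distorted, with the twist-boat offering the substituent a roomy, pseudo-equatorial site, and the end point was placed nearer the start than in the parent ring. The barrier was judged to drop by less, with the substituent still partly crowded at the crest and the torsional cost dominant, as C2, C7, C5 and C1 passed through near-eclipsing whichever way the ring moved. The methoxyphenyl amino end was set aside as remote, and the polarity of the lactone was allowed only faint electrostatic contact with nearby hydrogens.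

The calculation traced the ring from the chair across a single saddle point into the twist-boat, with the pyranone carried along on C6. Counting starts at the first minimum, in gas-phase electronic energy, unless said otherwise. The ring makes a climb of 9.2 kcal/mol in electronic energy to the saddle point, which corresponds to a barrier of 9.3 kcal/mol in free energy at 298 K, low modes treated after Grimme. The path was traced from a single initial conformer. The guess for the barrier in electronic energy, 9.5 kcal/mol, turned out 0.3 kcal/mol too high. The step ends 5.6 kcal/mol above its start in electronic energy. The guess for end minus start in electronic energy, 4.0 kcal/mol, came out 1.6 kcal/mol too low. The ring needs 3.6 kcal/mol in electronic energy for the reverse step. A geometric reading completes the profile: at the saddle point the ring's puckering amplitude comes to 0.57 Å; it is 0.56 Å in the chair and 0.76 Å in the twist-boat. The potential approximates ωB97M-V with def2-TZVPD. The free energy of the step at 298 K comes to 5.6 kcal/mol. The opposite chair lies beyond this step and was not calculated.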